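The reactant side holds two molecules, `C1CC1[C:3]([CH:2]=[CH2:8])=[CH2:5]` and `C=C[CH:4]=[O:6]`: a butadiene unit bearing a cyclopropyl ring on an inner carbon, and an aldehyde joined to a vinyl group. In the product `C=C[C@@H:4]1[CH2:8][CH:2]=[C:3](C2CC2)[CH2:5][O:6]1` a ring of six atoms with one oxygen has closed, and the vinyl group and the cyclopropyl ring stand on it unchanged. The bonds C8-C4 and C5-O6 form. In the calculation, the reactant end of the path is one complex in which the two partners lie side by side.

Reactant end of the path, transition state, product end: in that order, the labelled atoms' IAO charges, at B3LYP-D3(BJ)/def2-SVP, in e: C8 -0.29, -0.28, -0.25; C2 -0.13, -0.10, -0.16; C3 0.02, -0.02, -0.01; C5 -0.30, -0.13, -0.04; C4 0.26, 0.15, 0.10; O6 -0.39, -0.43, -0.39.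

C4 is the carbonyl carbon of the aldehyde, with the vinyl group on one side and the oxygen O6 on the other; the largest shift toward negative charge among the labelled atoms on the way to the transition state is C4's: 0.11 e. C5 is the methylene end of the diene that lies next to the carbon carrying the cyclopropyl ring, and it is the atom that meets the oxygen; the largest shift toward positive charge among the labelled atoms on the way to the transition state is C5's: 0.17 e.

The Wiberg bond orders (IAO basis, at B3LYP-D3(BJ)/def2-SVP) of the bonds that change, again at the reactant end of the path, the transition state and the product end: C8-C4 0.00, 0.43, 0.98; C5-O6 0.00, 0.41, 0.98; C2-C3 1.06, 1.39, 1.84; C8-C2 1.91, 1.44, 1.03; C3-C5 1.84, 1.40, 1.00; C4-O6 1.86, 1.40, 0.94.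

Over the bonds that form or break (C8-C4 and C5-O6), and not over those that only change their order, the synchronicity at the transition state comes to 0.98; at 1 all of them would have gone through the same share of their change in bond order. The reacting atoms form a ring of six atoms at the exo transition state, with the carbon-carbon contact on one side and the carbon-oxygen contact on the other. C8-C4 makes up 55% of the stretching of the two forming bonds in the transition state's imaginary mode (539i cm-1): the largest share. Added up over the changing bonds that end at one atom, the Wiberg orders at the reactant end of the path, at the transition state and at the product end come to: C4 (C8-C4 and C4-O6): 1.86, 1.83, 1.92, the same within 0.10 at all three; C5 (C5-O6 and C3-C5): 1.84, 1.81, 1.98, at the transition state neither lowest nor highest by as much as 0.10.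

For the closure of the oxygen-containing ring from the diene and the aldehyde group, the computed path has a barrier of 28.8 kcal/mol in electronic energy above the separated molecules at ωB97M-V/def2-TZVP//B3LYP-D3(BJ)/def2-SVP in the gas phase.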